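Which bonds change in the step `FC(F)(F)O[C@H:7]1[CH:5]=[CH:3][O:6]1>>FC(F)(F)O/[CH:7]=[CH:5]/[CH:3]=[O:6]`, and what barrier does the calculation give for it?

No bond has to be made between atoms that stand apart, and one has to be broken: O6-C7 breaks. Every other change is a change of order between atoms that are already joined. O6-C3 rises to a double bond. C5-C7 rises to a double bond. C3-C5 drops to a single bond.

The reactant is a four-membered ring of three carbons and one oxygen, with one double bond in it. Read round the ring, C7 is joined to C5, C5 is double-bonded to C3, C3 is joined to O6, and O6 is joined back to C7. C7 carries O6, C5, a hydrogen and the oxygen of the trifluoromethoxy group, four different neighbours, and it is drawn as a stereocentre. C3 and C5 carry one hydrogen each.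

Once O6-C7 breaks, the ring is open, and the same atoms remain as a chain in the same sequence: C7, C5, C3, O6. Counted as electron pairs, the step reshuffles two: the pair of O6-C7 and the double-bond pair of C3-C5. In the product these two pairs stand as the double-bond pairs of C5-C7 and O6-C3. O6 ends as the oxygen of an aldehyde group on C3, and C7 ends as an alkene carbon with one hydrogen. The stereocentre at C7 is gone, and the product is drawn with C3 and the trifluoromethoxy oxygen trans across the new double bond. The trifluoromethoxy group stands outside the change: its oxygen remains on C7, and none of its bonds changes.

The whole change is one step, with one saddle point between the minima at its two ends.

No structure was relaxed in a solvent: each number there rests on single points at the gas-phase geometries and is set against the gas phase; energies are electronic, at B3LYP-D3(BJ)/def2-SVP, the barrier counted from the minimum at the reactant end of the path; 0.5 kcal/mol or less counts as about the same.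

The calculation gives this ring opening a barrier of 16.5 kcal/mol in the gas phase.

In the conductor-like model acetonitrile lowers the barrier by 0.3 kcal/mol and toluene lowers it by 0.1 kcal/mol: both count as about the same as in the gas phase.

In SMD acetonitrile raises the barrier by 0.5 kcal/mol and toluene raises it by 0.4 kcal/mol: both count as about the same as in the gas phase.

The two continuum models part most for acetonitrile: SMD gives a barrier 0.8 kcal/mol higher than the conductor-like model.

By charge is meant the IAO charge.

The labelled atoms are the ring atoms C7, C5, C3 and O6 as drawn: at them O6-C7 breaks, O6-C3 and C5-C7 rise to double bonds, and C3-C5 drops to a single bond.

The labelled atoms bear 0.15 e more charge, whatever its sign, at the transition state than at the reactant end of the path.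

In every 100 steps computed alike whose labelled atoms bear over 0.10 e more charge, signs aside, at the transition state, acetonitrile in the conductor-like model lowers the barrier in 64, raises it in 15 and leaves it about the same in 21: this step belongs to the 21 with about the same barrier; in SMD acetonitrile leaves this step's barrier about the same.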